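Start with what was in view: the forecaster could see the structures and the bonds that change, and it could see no number of the calculation. The drawn step is this: `COC(=O)[C:1]#[N+:9][S-:8].c1coc([C:7]2=[CH:5]CCC2)n1>>COC(=O)[C:1]1=[N:9][S:8][C@:7]2(c3ncco3)CCC[C@H:5]12`. The step drawn here, read from left to right, is a 1,3-dipolar cycloaddition of a nitrile sulfide to an alkene. Partner A is `COC(=O)[C:1]#[N+:9][S-:8]`, which bears C1, S8 and N9, and partner B is `[CH:5]1=[C:7](c2ncco2)CCC1`, which bears C5 and C7.

What can be read off the drawing? C1 carries the ester group and is joined to N9, which carries S8. C5 and C7 are the two doubly bonded carbons of the ring in partner B, and C7 bears the oxazolyl group. Two bonds form, C1-C5 and S8-C7, and C5-C7 drops to a single bond. C1-N9 is drawn triple on the left and double on the right. The drawn product holds a new five-membered ring with one sulfur and one nitrogen in it.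

From there the forecaster had to reason. The forecaster reasoned that the ester group should make C1 electron-poor. It expected the oxazolyl group to polarize the double bond and make C5 the more nucleophilic carbon. The forecaster argued that bond formation between these two polarized ends should lead, and it guessed a length for C1-C5 on that ground. S8-C7 was expected to lag, because sulfur would be large, the final bond long and C7 fully substituted. The forecaster guessed a longer distance for that contact.

The barrier needed a separate argument. The forecaster reasoned that partner A should be a high-energy, poorly stabilized dipole, and it expected a strongly exothermic step with a low intrinsic barrier. The trisubstituted alkene was expected to add some cost, while the ester and oxazolyl groups should improve the orbital match. The forecaster concluded that a large exothermicity and long forming bonds should make the transition state early.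

So what has to be known? Is there an intermediate to reckon with? The path has a single stage. Where, then, do the reacting atoms stand at the saddle point? The optimised structure has a C1-C5 distance of 2.20 Å at the transition state. The forecast of 2.20 Å for C1-C5 was exactly right, which counts as a hit. The same structure has an S8-C7 distance of 3.04 Å. The forecast of 2.60 Å for S8-C7 was 0.44 Å too short. What are these contacts measured against? The calculation ends with a C1-C5 distance of 1.52 Å at the product end of the path and an S8-C7 distance of 1.90 Å.

An energy needs a convention before it can be read. Energies are given in electronic energy at M06-2X/def2-TZVP//B3LYP-D3(BJ)/def2-SVP in the gas phase, unless something else is named, and a barrier is counted from the complex of the two partners. Over the whole step comes a -44.1 kcal/mol reaction energy in electronic energy between the minima at the two ends of the path at M06-2X/def2-TZVP//B3LYP-D3(BJ)/def2-SVP in the gas phase. How much of the barrier hangs on the choice of functional? With the saddle point and the minima on both sides kept as optimised at B3LYP-D3(BJ)/def2-SVP, the barrier in electronic energy above the complex of the two partners in the gas phase comes to 7.0 kcal/mol at B3LYP-D3(BJ)/def2-SVP, 7.3 kcal/mol at PBE0-D3(BJ)/def2-TZVP, 10.8 kcal/mol at ωB97M-V/def2-TZVP, 10.1 kcal/mol at ωB97X-D/def2-SVP and 11.4 kcal/mol at M06-2X/def2-TZVP. The blind forecast of 15.0 kcal/mol for the barrier in electronic energy above the complex of the two partners at M06-2X/def2-TZVP//B3LYP-D3(BJ)/def2-SVP in the gas phase was 3.6 kcal/mol too high.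

What does each partner pay to reach the saddle point? The electronic distortion energy of partner A at B3LYP-D3(BJ)/def2-SVP in the gas phase, 11.1 kcal/mol, is larger than that of partner B, 4.5 kcal/mol. What do the two partners receive from each other there? The computed structure has an electronic interaction energy of -16.2 kcal/mol between the two distorted partners at the transition state at B3LYP-D3(BJ)/def2-SVP in the gas phase. Which pairing of frontier orbitals is the closer one? The gap from the HOMO of partner B to the LUMO of partner A at B3LYP-D3(BJ)/def2-SVP, 3.7 eV, is smaller than the gap from the HOMO of partner A to the LUMO of partner B at B3LYP-D3(BJ)/def2-SVP, 5.4 eV.

Charge and bond order need a definition as well: by bond order is meant the Wiberg bond order in the IAO basis, by charge the IAO charge, at B3LYP-D3(BJ)/def2-SVP. Does charge pass between the partners? Partner B has given up 0.04 e of charge at the transition state, and partner A has taken up 0.04 e of charge at the transition state. Among the forming bonds, the saddle point shows C1-C5 with a bond order of 0.29 at the transition state and S8-C7 with a bond order of 0.14. The two bonds present in the partners appear as C1-N9 with a bond order of 2.11 and C5-C7 with a bond order of 1.53. How far along is each forming bond? C1-C5 has made 29% of its change in bond order, and S8-C7 has made 16% of its change in bond order. The two forming bonds have made 22% of their change in bond order on average. In the sequence of events, along the path C1-C5 changes before S8-C7.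

Now the place of the saddle point on the path. The blind forecast that the transition state would be early holds: the transition state is early.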